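`OCC[C@@H]1[O:9][CH2:1]1`

In the drawing, a three-membered ring of two carbons and one oxygen carries a two-carbon chain ending in a hydroxyl group on one ring carbon, and the other ring carbon, C1, is a methylene next to the ring oxygen O9: `OCC[C@@H]1[O:9][CH2:1]1>>[H][H].OCC[C@@H]1[O+:9]=[C-:1]1`.

A hydrogen-hydrogen bond forms, two carbon-hydrogen bonds break and a carbon-oxygen single bond becomes a double bond: this pattern the step shares with the other members of its class, steps that start from one molecule, all from two public data sets, all recomputed at one level. The sorting looks at the changing bonds and at which of them share an atom, at nothing beyond in the molecule; the members hold up to 8 non-hydrogen atoms.

The starting molecule is an epoxide, and it carries no formal charges. C1 bears H1a and H1b, and its two ring neighbours are O9 and the ring carbon that holds the side chain. That neighbour has one hydrogen of its own and is a stereocentre as drawn. O9 bears no hydrogen, and its two bonds run to the two ring carbons. Two methylene groups separate the hydroxyl group from the ring. Both reacting hydrogens sit on one carbon: C1-H1a and C1-H1b break, and H1a-H1b forms, which gives a hydrogen molecule as one of the two products. At the saddle point, three of the four named atoms form a ring, and the other labelled atom lies outside it. In the second product, C1-O9 rises to a double bond, C1 bears no hydrogen and a formal negative charge, and O9 bears a formal positive charge.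

One level throughout, B3LYP-D3(BJ)/def2-SVP, geometries and harmonic frequencies included; 298.15 K, an ideal gas at 1 atm; in this class one molecule passes through the saddle point; each barrier is taken from the minimum at the reactant end of the path. A free energy of activation holds more than the electronic barrier: the changes in zero-point energy and thermal enthalpy, and the entropy change times minus the temperature. In electronic energy the barrier is 92.8 kcal/mol, in free energy 86.0 kcal/mol: this step's correction comes to -6.8 kcal/mol. By itself the entropy term is -0.5 kcal/mol: on one molecule's way to the saddle point, translation and nearly all rotation stay as they were. Among 64 steps of this class the correction runs from -7.2 kcal/mol to -6.1 kcal/mol in four cases of five, with -6.5 kcal/mol as its median; the step told here lies inside that range. Taking 6.5 kcal/mol off the electronic barrier of each of these steps gave the one in free energy to within 0.7 kcal/mol in at least four cases in five: the margin to keep. What the median correction gives here, 86.3 kcal/mol, misses the computed 86.0 kcal/mol by 0.3 kcal/mol: inside the margin.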